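`COC(=O)[N-:8][N+:2](C)=[CH2:6].C[CH:9]=[CH2:5]`

C6-C9, N8-C5, C6-N2 and C9-C5 are the bonds at stake in `COC(=O)[N-:8][N+:2](C)=[CH2:6].C[CH:9]=[CH2:5]>>COC(=O)[N:8]1[N:2](C)[CH2:6][C@@H:9](C)[CH2:5]1`. C6-C9 and N8-C5 are new bonds. C6-N2 drops to a single bond, and C9-C5 drops to a single bond. No bond breaks as drawn: each atom keeps the neighbours it has in the reactants.

What is the reactant with the two nitrogens? `[CH2:6]=[N+:2](C)[N-:8]C(=O)OC` is an azomethine imine. N2 carries a formal positive charge, a methyl group and a double bond to the methylene carbon C6. N8, bonded to N2, carries a formal negative charge and the methoxycarbonyl group. C6, N2 and N8 make a chain of three atoms, and the two ends of that chain, C6 and N8, are the atoms that take up new bonds.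

What is the other reactant? `[CH2:5]=[CH:9]C` is propene. Its double bond joins C9, which bears the methyl group and one hydrogen, to C5, the methylene end.

Which end meets which? As drawn, C6 joins C9, and N8 joins C5. The methylene end of propene therefore comes to stand on the nitrogen with the methoxycarbonyl group, and the carbon with the methyl group comes to stand on the methylene carbon of the azomethine imine.

What does the product look like? `COC(=O)[N:8]1[CH2:5][C@H:9](C)[CH2:6][N:2]1C` is a ring of five atoms, running N8, N2, C6, C9, C5 and back to N8. N2 bears its methyl group, N8 its methoxycarbonyl group, and C9 the methyl group from propene. C9 is a stereocentre as drawn. No formal charge remains on either nitrogen.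

How many steps does this take? C6-C9 and N8-C5 form in the same step, which runs over a single saddle point of exo shape. How high is that saddle point?

Each number in a solvent rests on single points at the gas-phase geometries, in electronic energy at B3LYP-D3(BJ)/def2-SVP, and is set against the gas phase; the barrier is counted from the complex of the two partners; up to 0.5 kcal/mol counts as about the same.

The calculation gives a barrier of 9.5 kcal/mol in the gas phase.

The conductor-like model raises the barrier by 2.0 kcal/mol in acetonitrile and raises it by 1.0 kcal/mol in toluene.

SMD raises the barrier by 1.5 kcal/mol in acetonitrile and raises it by 0.4 kcal/mol in toluene: the second counts as about the same as in the gas phase.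

Between the conductor-like model and SMD the barrier differs most for toluene: by 0.6 kcal/mol, SMD's being the lower.

By charge is meant the IAO charge.

The labelled atoms as drawn are N8, N2, C6, C9 and C5: C6-C9 and N8-C5 form, while C6-N2 and C9-C5 each drop to a single bond.

The labelled atoms bear 0.23 e less charge, whatever its sign, at the transition state than at the reactant end of the path.

In every 100 of the 7,221 steps computed alike whose labelled atoms bear over 0.10 e less charge, signs aside, at the transition state, acetonitrile in the conductor-like model lowers the barrier in 31, raises it in 32 and leaves it about the same in 37: this step belongs to the 32 with the higher barrier; in SMD acetonitrile raises this step's barrier.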